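Take the reaction as drawn, `C=[CH:3][CH2:9]/[N:1]=[N:6]/N>>C=[CH:3][N:6](N)[N:1]=[CH2:9]`, and read off which groups sit on the reacting atoms. On the left, N1 carries an allyl group through C9, N6 carries an amino group, and a double bond joins N1 to N6. You are looking at an open-chain triazene with a row of three nitrogens, and neither side shows a formal charge. Both sides hold the same atoms, so this is an isomerisation: one molecule in, one molecule out.

Its class: steps of two public data sets, computed anew, in which bonds between the same elements form, break and change their order in the same pattern.

So what sits at each reacting atom? C9 is a methylene carbon, with two hydrogens, a bond to N1 and a bond to C3. C3 is the inner carbon of a vinyl group, with one hydrogen, a bond to C9 and a double bond to an unlabelled terminal methylene. N1 bears no hydrogen and has just its two bonds, to C9 and to N6. N6 bears no hydrogen either, and its remaining bond goes to the amino nitrogen. That nitrogen carries no label, as none of its bonds changes.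

Which bonds change, then? C3-N6 forms, and C9-C3 breaks. C9-N1 rises to a double bond, and N6-N1 drops to a single bond. What moves? The vinyl group leaves C9 and arrives on N6, and its own double bond stands on both sides as drawn. At the saddle point C3, C9, N1 and N6 form a ring of four atoms.

And what is new in the product, `C=[CH:3][N:6](N)[N:1]=[CH2:9]`? N6 now bears the vinyl group, the amino group and N1, while C9 has become a methylene end, double-bonded to N1.

Gas phase, electronic energies, barriers from the minimum at the reactant end of the path; the geometries come from B3LYP-D3(BJ)/def2-SVP. Between M06-2X/def2-TZVP and ωB97M-V/def2-TZVP this step's barrier moves by +0.5 kcal/mol: from 76.7 kcal/mol to 77.2 kcal/mol. Eight of ten of the 30 steps of its class computed alike show a move between -0.7 kcal/mol and +0.5 kcal/mol, with a median of -0.2 kcal/mol: this step lies at the upper edge of that span. The class's median move, -0.2 kcal/mol, is small: what counts on a next step of this class computed alike is the allowance: the barrier at M06-2X/def2-TZVP with the median added came within 0.7 kcal/mol of the barrier at ωB97M-V/def2-TZVP in eight of ten or more of these steps. On this step itself 76.7 kcal/mol with the median added gives 76.5 kcal/mol, 0.7 kcal/mol from the 77.2 kcal/mol at ωB97M-V/def2-TZVP: within that allowance; without the median added the miss is 0.5 kcal/mol; this step is one of the 30 steps counted.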